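`Clc1ccc([C:4]2=[CH:6][CH:8]=[CH:7]C[CH2:3]2)cc1`

Look at the bonds you have to make and break. H3-C3 breaks and H3-C7 forms: one hydrogen leaves C3 and ends up on C7. The reactant is `Clc1ccc([C:4]2=[CH:6][CH:8]=[CH:7]C[CH2:3]2)cc1`, the product `Clc1ccc([C:4]2=[CH:3]C[CH2:7][CH:8]=[CH:6]2)cc1`. Now read the carbons that link the two ends. C3-C4 rises to a double bond. C4-C6 drops to a single bond. C6-C8 rises to a double bond. C8-C7 drops to a single bond. The ring with these carbons has six members in both drawn molecules, and the chlorophenyl group stays on C4 throughout.

What do you want to know next? How high is the saddle point of this hydrogen shift, and how does the answer depend on the level you ask? You need a convention for that: unless something else is named, an energy here is an electronic energy at B3LYP-D3(BJ)/def2-SVP in the gas phase, and a barrier is counted from the reactant at its lowest located minimum. The saddle point and the minima on both sides were optimised at B3LYP-D3(BJ)/def2-SVP, and every other level is a single point on those structures.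

Start with the geometry's own level, where the calculation finds a barrier in electronic energy above the reactant at its lowest located minimum at B3LYP-D3(BJ)/def2-SVP in the gas phase that comes to 44.6 kcal/mol. The two sides are separated by a 1.6 kcal/mol reaction energy in electronic energy between the separate, relaxed molecules of the two sides at B3LYP-D3(BJ)/def2-SVP in the gas phase.

What happens when you leave out the dispersion term? You obtain a barrier in electronic energy above the reactant at its lowest located minimum at B3LYP/def2-SVP//B3LYP-D3(BJ)/def2-SVP in the gas phase that comes to 45.3 kcal/mol. Put as a shift, at B3LYP-D3(BJ)/def2-SVP, in electronic energy, the D3(BJ) dispersion term moves the barrier, counted from the reactant at its lowest located minimum, by 0.7 kcal/mol, which counts as about the same.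

Now keep the basis set and take the next name. This gives a barrier in electronic energy above the reactant at its lowest located minimum at PBE0-D3(BJ)/def2-SVP//B3LYP-D3(BJ)/def2-SVP in the gas phase that comes to 42.8 kcal/mol. Against the geometry's own level, in electronic energy in the gas phase, the change from B3LYP-D3(BJ)/def2-SVP to PBE0-D3(BJ)/def2-SVP//B3LYP-D3(BJ)/def2-SVP lowers the barrier, counted from the reactant at its lowest located minimum, by 1.8 kcal/mol.

And with the triple-zeta basis set under that name? The result is a barrier in electronic energy above the reactant at its lowest located minimum at PBE0-D3(BJ)/def2-TZVP//B3LYP-D3(BJ)/def2-SVP in the gas phase that comes to 42.8 kcal/mol, with a 1.4 kcal/mol reaction energy in electronic energy between the separate, relaxed molecules of the two sides at PBE0-D3(BJ)/def2-TZVP//B3LYP-D3(BJ)/def2-SVP in the gas phase.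

Two range-separated levels remain. For one of them, in electronic energy in the gas phase, the change from B3LYP-D3(BJ)/def2-SVP to ωB97M-V/def2-TZVP//B3LYP-D3(BJ)/def2-SVP moves the barrier, counted from the reactant at its lowest located minimum, by 0.6 kcal/mol, which counts as about the same. For the other, in electronic energy in the gas phase, the change from B3LYP-D3(BJ)/def2-SVP to ωB97X-D/def2-TZVP//B3LYP-D3(BJ)/def2-SVP raises the barrier, counted from the reactant at its lowest located minimum, by 1.5 kcal/mol.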